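`C[C@@H:4]1[CH:9]=[C:3](c2ccccc2F)[CH2:7][N:5]=[N:8]1`

A methyl group and a hydrogen sit on C4, and a phenyl ring with fluorine ortho to its point of attachment sits on C3, in the reaction `C[C@@H:4]1[CH:9]=[C:3](c2ccccc2F)[CH2:7][N:5]=[N:8]1>>C/[CH:4]=[CH:9]/[C:3](c1ccccc1F)=[CH2:7].[N:5]#[N:8]`. As drawn, from left to right, this step is a retro-Diels-Alder loss of dinitrogen from a 3,6-dihydropyridazine to a diene.

The reactant `C[C@@H:4]1[CH:9]=[C:3](c2ccccc2F)[CH2:7][N:5]=[N:8]1` is a six-membered ring of four carbons and two nitrogens. C4 is a stereocentre, bonded to the methyl group, a hydrogen, C9 and N8. Its neighbour C9 bears one hydrogen, and C9 and C3 share the ring's carbon-carbon double bond. C3 carries the aryl ring and is also bonded to C7, a methylene group that links it to N5. N5 and N8 share a double bond, and neither nitrogen bears a hydrogen or a substituent. The fluorine stands on the aryl ring, and no bond to it changes.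

Two bonds break, C4-N8 and C7-N5. These are the two bonds that tie the nitrogens to the carbon framework, so the nitrogen pair leaves as one molecule, and N5-N8 becomes the triple bond of dinitrogen `N#N`. In the carbon chain, C4-C9 rises to a double bond, C3-C7 rises to a double bond, and C9-C3 drops to a single bond. The open-chain diene `[CH2:7]=[C:3](/[CH:9]=[CH:4]/C)c1ccccc1F` has lost the stereocentre at C4: that carbon now bears the methyl group and one hydrogen on a new double bond, drawn trans across which the methyl group faces C3, and C7 is now a terminal methylene end.

Barriers from the reactant at its lowest located minimum, in electronic energy, in the gas phase, on geometries optimised at B3LYP-D3(BJ)/def2-SVP. This step's barrier reads 10.0 kcal/mol at B3LYP/def2-SVP and 9.9 kcal/mol at B3LYP-D3(BJ)/def2-SVP, a move by -0.1 kcal/mol. Of its class 326 steps are computed alike: for them that move has a median of -0.2 kcal/mol, and eight of ten lie between -0.8 kcal/mol and +0.4 kcal/mol: this step lies inside that span. The class's median move, -0.2 kcal/mol, is small: what counts on a next step of this class computed alike is the allowance: the barrier at B3LYP/def2-SVP with the median added came within 0.6 kcal/mol of the barrier at B3LYP-D3(BJ)/def2-SVP in eight of ten or more of these steps. On this step itself 10.0 kcal/mol with the median added gives 9.8 kcal/mol, 0.1 kcal/mol from the 9.9 kcal/mol at B3LYP-D3(BJ)/def2-SVP: within that allowance.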